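Bonds to make and break, read off `FC(F)C/[C:3](=[O+:1]/[O-:9])[CH2:5]C(F)F>>FC(F)C/[C:3]([O:1][OH:9])=[CH:5]/C(F)F`: H5-O9 forms and H5-C5 breaks. As drawn, from left to right, this step is a 1,4-shift of a hydrogen from the syn alkyl group of a carbonyl oxide to its end oxygen.

The reactant is an overall neutral carbonyl oxide, drawn with separated charges: O1 carries the formal plus charge and O9 the formal minus charge. C3 is double-bonded to O1, and O1 is singly bonded to O9, the end oxygen, which bears nothing else. C3 has two further substituents, and both are difluoroethyl groups, which puts the same chain on each side of C3. C5 is the methylene carbon of one of those chains: it holds H5, a second hydrogen, C3 and a difluoromethyl group. Along the drawn connections, the atoms between H5 and O9 are C5, C3 and O1.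

In the product, C5-C3 rises to a double bond and C3-O1 drops to a single bond. O9 now bears the former H5, and both formal charges are gone, leaving an uncharged hydroperoxy group on C3. C5 now bears one hydrogen and the difluoromethyl group.

Both barriers count from the reactant at its lowest located minimum, at B3LYP-D3(BJ)/def2-SVP in the gas phase, with geometries and harmonic frequencies of that level; in this class one molecule passes through the saddle point. Zero-point energy is what a molecule's vibrations keep at absolute zero; a barrier takes in its change from starting point to saddle point. This step has an electronic barrier of 18.2 kcal/mol; with zero-point energy it stands at 15.3 kcal/mol: a correction of -2.9 kcal/mol. 52 steps of the class are counted: their median correction is -2.7 kcal/mol, and four of five run from -3.1 kcal/mol to -2.4 kcal/mol; this step's correction lies inside that range. A margin of 0.4 kcal/mol around the electronic barrier less 2.7 kcal/mol took in at least four in five of these steps: keep it for a further step. Here: 18.2 kcal/mol less 2.7 kcal/mol leaves 15.5 kcal/mol, against 15.3 kcal/mol computed: 0.2 kcal/mol apart, inside the margin.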